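How high is the barrier for this step, and what does its transition state look like? `CO[C:9]1=[C:8](C)[N:1](c2ccccc2)[C:4](=[O:7])[C:2]1=[O:10]>>CO[C:9](/[C:8](C)=[N:1]/c1ccccc1)=[C:2]=[O:10].[C-:4]#[O+:7]`

On seeing these structures the forecaster thought that the two ring bonds at C4 would behave very differently. Before we follow that thought, let us read the drawing together. As drawn, from left to right, this step is a loss of carbon monoxide from a pyrrole-2,3-dione to an imidoylketene. The five-membered ring holds N1, C4, C2, C9 and C8. The phenyl group stands on N1, the methyl group on C8 and the methoxy group on C9. C4 carries O7 and C2 carries O10. N1-C4 and C4-C2 break, and C4 departs with O7 as carbon monoxide while C4-O7 rises to a triple bond. In what remains, N1-C8 rises to a double bond, C2-C9 rises to a double bond and C9-C8 drops to a single bond. Keep that ring in front of you while we go on.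

Now back to the forecaster. The forecaster reasoned that C4-C2 should give way easily because a link between two carbonyl carbons should be weak and polarized. It expected this bond to stretch first and furthest and to be largely broken at the transition state. The forecaster judged N1-C4 to be an amide bond reinforced by donation from the nitrogen and, mistakenly, by the phenyl group, which in fact competes for the nitrogen's lone pair. It reasoned that this bond would let go only once the cumulene at C2 was well formed, so that it would be lengthened only a little at the transition state. Since one bond would be largely gone and the other hardly touched, the forecaster concluded that the transition state would be central and not late. For the barrier, the forecaster reasoned that losing a small and very stable molecule should give an entropic push. It thought that the step should still need sustained heating and that this should fix the height of the barrier.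

Now let us turn to the calculation and take one question at a time. What sort of path is it? The path runs in one stage, through a saddle point with a single imaginary frequency of 169i cm-1. N1-C4 makes up 38% of the stretching of the two breaking bonds in the imaginary mode, and C4-C2 makes up 62% of the stretching of the two breaking bonds in the imaginary mode.

How long are the two breaking bonds? Take the bond to nitrogen, where the optimised structures have N1-C4 measuring 1.40 Å at the reactant end of the path and N1-C4 measuring 2.22 Å at the transition state. The forecast of 1.62 Å for N1-C4 is 0.60 Å shorter than the calculated value. Then take the bond between the two carbonyl carbons, where the same two structures have C4-C2 measuring 1.57 Å at the reactant end of the path and C4-C2 measuring 2.34 Å at the transition state. The forecast of 2.20 Å for C4-C2 is 0.14 Å shorter than the calculated value and counts as a hit.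

Lengths are one measure, and electrons give us another. Before we use it, one note on terms: the charges are IAO charges and the bond orders are of Wiberg's kind, in the IAO basis, at B3LYP-D3(BJ)/def2-SVP. The departing carbon holds 0.38 e on C4 at the reactant end of the path and then 0.18 e on C4 at the transition state. The carbon that stays in the ketene holds 0.27 e on C2 at the reactant end of the path and then 0.42 e on C2 at the transition state. The nitrogen holds -0.17 e on N1 at the reactant end of the path and then -0.25 e on N1 at the transition state.

What about the bonds that stay? The chain that remains shows N1-C8 with a bond order of 1.67, C2-C9 with a bond order of 1.47 and C9-C8 with a bond order of 1.13. The two bonds to oxygen show C4-O7 with a bond order of 2.38 and C2-O10 with a bond order of 2.02.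

How far have the breaking bonds come? The bond order of N1-C4 at the transition state, 0.23, and that of C4-C2, 0.19, are about the same. N1-C4 has made 81% of its change in bond order at the transition state, and C4-C2 has made 78% of its change in bond order. On average the two breaking bonds stand at 79% of their change in bond order. The blind forecast that the transition state would be central does not hold: the transition state is late.

That leaves the question you began with, how high the step climbs. Energies are given in free energy (harmonic, 1 atm) at B3LYP-D3(BJ)/def2-TZVP//B3LYP-D3(BJ)/def2-SVP in the gas phase, unless something else is named, and a barrier is counted from the minimum at the reactant end of the path. The calculation assigns the step a 23.3 kcal/mol reaction energy in free energy (harmonic, 1 atm) between the minima at the two ends of the path at B3LYP-D3(BJ)/def2-TZVP//B3LYP-D3(BJ)/def2-SVP in the gas phase. The climb itself comes out as a barrier in free energy (harmonic, 1 atm) above the minimum at the reactant end of the path at B3LYP-D3(BJ)/def2-TZVP//B3LYP-D3(BJ)/def2-SVP in the gas phase that comes to 36.6 kcal/mol. The blind forecast of 33.0 kcal/mol for the barrier in free energy (harmonic, 1 atm) above the minimum at the reactant end of the path at B3LYP-D3(BJ)/def2-TZVP//B3LYP-D3(BJ)/def2-SVP in the gas phase lies 3.6 kcal/mol under the calculated value.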